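`C[C:4](=O)[O:5]/[CH:8]=[CH:1]\[C:2](c1ccccn1)=[O:7]>>C[C:4](=O)[O:7]/[C:2](c1ccccn1)=[CH:1]\[CH:8]=[O:5]`

`C[C:2](=[O:7])/[CH:1]=[CH:8]\[O:5][C:4](C)=O>>C/[C:2]([O:7][C:4](C)=O)=[CH:1]/[CH:8]=[O:5]`

Taken from left to right as drawn, the one reaction is a 1,5-shift of an acyl group between the two oxygens of an enol ester of a 1,3-dicarbonyl compound and so is the other.

The single change between the two structures is the group on C2: a 2-pyridyl ring in the 2-pyridyl member, a methyl group in the methyl member. On the left-hand side of each reaction stands an enol ester with a ketone at its other end: the acetyl carbon C4 is bonded to O5, O5 to the alkene carbon C8, C8 by a double bond to C1, and C1 to the ketone carbon C2, which carries O7. On the right-hand side stands an isomeric enol ester with an aldehyde at its other end: C4 is bonded to O7, O7 to the alkene carbon C2, C2 by a double bond to C1, and C1 to the aldehyde carbon C8, which carries O5. In both members O7-C4 is the new bond and O5-C4 is lost. C2-C1 rises to a double bond, C8-O5 rises to a double bond, C1-C8 drops to a single bond and O7-C2 drops to a single bond. On each side the changed group is bonded directly to C2, an atom whose bonds change; O7 and C1 stand next to it, and C8 and O5 further off.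

The same structures, those optimised at B3LYP-D3(BJ)/def2-SVP, are used at both levels; the reaction energies compared are electronic ones, for the gas phase; for both members the reaction energy is taken between the reactant and the product, each at its lowest located minimum, right-hand side less left-hand side; lower means further towards the negative; at 1.0 kcal/mol or less apart, two reaction energies are too close to call.

For the reaction energy at B3LYP-D3(BJ)/def2-SVP the calculation returns 2.0 kcal/mol for the 2-pyridyl member and 0.9 kcal/mol for the methyl member; the two differ by 1.1 kcal/mol, with the methyl member the lower.

The 2-pyridyl member's reaction energy at B3LYP-D3(BJ)/def2-TZVP amounts to 2.7 kcal/mol, the methyl member's to 2.1 kcal/mol; with a difference of 0.6 kcal/mol no lower member is named.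

The difference, the methyl member's reaction energy less the 2-pyridyl member's, is what a formal exchange would cost or give: the methyl member's reaction forwards together with the 2-pyridyl member's backwards.

As the level changes, the 2-pyridyl member's reaction energy shifts by +0.7 kcal/mol, the methyl member's by +1.2 kcal/mol; with its sign, the difference is -1.1 kcal/mol before and -0.6 kcal/mol after the change, 0.5 kcal/mol apart.

For this class the count runs over 309 pairs, which draw on 233 reactions: one reaction energy shifts by 0.4 kcal/mol and a pair's difference by 0.2 kcal/mol (median sizes); in eight pairs out of ten the difference changes by 1.0 kcal/mol at most; for the 83 pairs that can be ranked at B3LYP-D3(BJ)/def2-SVP, the ranking at B3LYP-D3(BJ)/def2-TZVP is the same in 58, reversed in none and too close to call in 25; this pair is part of that count.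

For one more pair from the class, estimate the difference at B3LYP-D3(BJ)/def2-TZVP by the one at B3LYP-D3(BJ)/def2-SVP; eight times out of ten the two lie within 1.0 kcal/mol; in 58 of the 83 ranked pairs the lower member stays the same; one reaction energy alone shifts by 0.4 kcal/mol in the median, at least double the 0.2 kcal/mol of a difference; the counts compare one setting with the other and give no verdict on either level.

This pair: a change of 0.5 kcal/mol in the difference, within the 1.0 kcal/mol that covers eight pairs in ten; the methyl member lies lower at B3LYP-D3(BJ)/def2-SVP, while at B3LYP-D3(BJ)/def2-TZVP no lower member can be named.

How often such an estimate holds was counted on some computed cases of the class; for further cases it may hold less often.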